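`C[C:9]1=[N+:8]([O-:3])CCC1.CO[C:1]#[C:6]C`

As someone who would have to make these rings, I look first at what sits on the reacting atoms. The nitrone is the same in all four members, `C[C:9]1=[N+:8]([O-:3])CCC1`: a five-membered ring with the oxygen O3 on N8 and a methyl group on C9. The other reactant is an alkyne with a methyl group on C6 and the varied group on C1. The whole step, drawn for the methoxy member, is `C[C:9]1=[N+:8]([O-:3])CCC1.CO[C:1]#[C:6]C>>CO[C:1]1=[C:6](C)[O:3][N:8]2CCC[C@:9]21C`. The other three alkynes are `CC#CSC` for the methylthio member, `CC#CCC` for the ethyl member and `CC#CCO` for the hydroxymethyl member.

Two bonds form in each member, C9-C1 and O3-C6, and the reacting atoms O3, N8, C9, C1 and C6 make up a ring of five atoms at the transition state. C9-N8, drawn double in the nitrone, drops to a single bond. C1-C6, drawn triple in the alkyne, is a double bond in the product, which for the methoxy member is `CO[C:1]1=[C:6](C)[O:3][N:8]2CCC[C@@:9]12C`. As drawn, N8 carries a positive charge and O3 a negative one, and neither formal charge remains in the product. The product is a pair of five-membered rings that share C9-N8. The varied group stays on the ring carbon joined to C9, and the methyl group of the alkyne stays on the ring carbon joined to O3.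

The atom that the varied group puts on C1 splits the members into two pairs. The methoxy and methylthio groups attach through a heteroatom, oxygen in the one and sulfur in the other, each carrying a methyl group. The ethyl and hydroxymethyl groups attach through a methylene carbon, and the next atom along is a methyl carbon in the one and a hydroxyl oxygen in the other.

Before any number, what can one reason from these drawings alone? The forecaster reasoned that the ordering would come entirely from the group on C1, since the nitrone is the same in every member. The forecaster reasoned that the ethyl and hydroxymethyl members should behave as ordinary dialkyl alkynes. It reasoned that the hydroxymethyl group should withdraw mildly and lower the acceptor orbital of the alkyne a little. The forecaster pictured the hydroxyl hydrogen reaching toward O3 at the transition state, and it thought that this contact would help. The forecaster expected the lowest barrier for hydroxymethyl, with ethyl just above it.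

The forecaster reasoned that a lone-pair donor on C1 would push electron density into the triple bond. It reasoned that C1 would then be the electrophilic end and C6 the nucleophilic end. The nitrone oxygen would prefer the donor-bearing carbon, and the forecaster argued that bonding O3 to C6 would be a mismatch that would raise the barrier. Oxygen should be the stronger donor, and the forecaster expected methoxy to have the highest barrier. It reasoned that sulfur lone pairs would overlap less well with the triple bond, and that the methylthio penalty would be smaller. The forecaster expected methylthio to land between ethyl and methoxy.

Now for the energies. Energies are given in electronic energy at ωB97M-V/def2-TZVP//B3LYP-D3(BJ)/def2-SVP in the gas phase and a barrier is counted from the separated molecules, unless something else is named. The blind forecast that the barriers would rise in the order the hydroxymethyl member, the ethyl member, the methylthio member and the methoxy member does not hold: in rising order of the barrier in electronic energy above the separated molecules at ωB97M-V/def2-TZVP//B3LYP-D3(BJ)/def2-SVP in the gas phase: the methylthio member, 10.5 kcal/mol; the hydroxymethyl member, 13.5 kcal/mol, and the methoxy member, 13.7 kcal/mol, about the same; the ethyl member, 15.9 kcal/mol. Over all four members the calculation gives a range of 5.4 kcal/mol between the lowest and the highest value of the barrier in electronic energy above the separated molecules at ωB97M-V/def2-TZVP//B3LYP-D3(BJ)/def2-SVP in the gas phase in the series. With the rings closed, in rising order of the reaction energy in electronic energy between the separate, relaxed molecules of the two sides at ωB97M-V/def2-TZVP//B3LYP-D3(BJ)/def2-SVP in the gas phase: the methoxy member, -51.8 kcal/mol; the methylthio member, -50.5 kcal/mol, and the hydroxymethyl member, -49.5 kcal/mol, about the same; the ethyl member, -46.1 kcal/mol.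

How far have the two new bonds come at the saddle point? By bond order is meant the Wiberg bond order in the IAO basis, by charge the IAO charge, at B3LYP-D3(BJ)/def2-SVP. The transition state is early in all four members. On the carbon-carbon side, in rising order of the length of C9-C1 at the transition state: the methoxy member, 2.15 Å; the hydroxymethyl member, 2.19 Å, and the ethyl member, 2.20 Å, about the same; the methylthio member, 2.26 Å. On the carbon-oxygen side, in rising order of the length of O3-C6 at the transition state: the methylthio member, 2.03 Å; the hydroxymethyl member, 2.08 Å, and the ethyl member, 2.10 Å, about the same; the methoxy member, 2.20 Å. O3-C6 and C9-C1 are about equally far along at the transition state of the methylthio member.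

Those are the distances. The charges at the same point come next, starting from the nitrone atoms. On the nitrone side the calculation shows C9 with a charge of 0.12 e at the transition state of the methoxy member and O3 with a charge of -0.44 e. Beside these stand C9 with a charge of 0.14 e at the transition state of the methylthio member and O3 with a charge of -0.43 e. Over on the alkyne, the methyl-bearing carbon appears as C6 with a charge of -0.08 e at the transition state of the methoxy member and C6 with a charge of 0.00 e at the transition state of the methylthio member. The remaining pair shows C6 with a charge of 0.01 e at the transition state of the ethyl member and C6 with a charge of 0.03 e at the transition state of the hydroxymethyl member. The carbon that carries the varied group is the last atom to look at: in rising order of the charge on C1 at the transition state: the methylthio member, -0.32 e; the hydroxymethyl member, -0.17 e; the ethyl member, -0.14 e; the methoxy member, 0.05 e.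

Does the barrier go along with the charge on C1 at the transition state?

Among the four members, in four of the five pairs that differ in both, the lower barrier in electronic energy above the separated molecules at ωB97M-V/def2-TZVP//B3LYP-D3(BJ)/def2-SVP in the gas phase goes with the more negative charge on C1 at the transition state, in the other one with the more positive.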